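`CCC(=O)[C:6]1=[CH:9][O:7][C:4]1(C)C>>CCC(=O)[C:6]([CH:9]=[O:7])=[C:4](C)C`

`C[C:4]1(C)[O:7][CH:9]=[C:6]1c1cccc(Cl)c1>>C[C:4](C)=[C:6](c1cccc(Cl)c1)[CH:9]=[O:7]`

The two reactions drawn here belong to one class: read from left to right, each is a four-electron ring opening of a 2H-oxete.

In both reactions the reactant has the same core: a four-membered ring of one oxygen and three carbon atoms, holding one carbon-carbon double bond. Around this ring run O7, C9, C6 and C4: C9 bears a hydrogen and is double-bonded to C6, and C4 bears two methyl groups and is singly bonded to O7 and C6. In both the propanoyl member and the 3-chlorophenyl member, O7-C4 breaks and the ring opens. In the same step O7-C9 rises to a double bond, C6-C4 rises to a double bond, and C9-C6 drops to a single bond. The one group that is changed stands on C6, an atom whose two ring bonds both change order and which is bonded directly to C4, the carbon that loses O7. The propanoyl member carries there a propanoyl group, joined through its carbonyl carbon; the 3-chlorophenyl member carries a benzene ring with chlorine at the meta position, joined through a ring carbon. Each product is an open-chain aldehyde with C9 as its carbonyl carbon and O7 as its carbonyl oxygen. C6 holds C9 and the changed group, and C4 keeps its two methyl groups. The product of the propanoyl member is a ketone as well as an aldehyde.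

Both members' barriers are counted from the reactant at its lowest located minimum; a gap is called only where it is larger than 1.0 kcal/mol; no structure is optimised anew for the other kind of energy: geometries and harmonic frequencies are those of B3LYP-D3(BJ)/def2-SVP; the numbers compared are barriers at B3LYP-D3(BJ)/def2-SVP in the gas phase; a free energy here means 298.15 K and an ideal gas at 1 atm for every molecule.

In electronic energy the barrier is 19.7 kcal/mol for the propanoyl member and 24.3 kcal/mol for the 3-chlorophenyl member: the propanoyl member has the lower barrier, by 4.6 kcal/mol.

The propanoyl member's barrier stands at 17.6 kcal/mol and the 3-chlorophenyl member's at 22.4 kcal/mol in free energy; the propanoyl member's is the lower by 4.8 kcal/mol.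

Going from electronic energy to free energy, the barrier of the propanoyl member moves by -2.1 kcal/mol, that of the 3-chlorophenyl member by -1.9 kcal/mol; the gap between the two, counted as the 3-chlorophenyl member's barrier less the propanoyl member's, changes from +4.6 kcal/mol to +4.8 kcal/mol, by 0.2 kcal/mol.

Over 367 counted pairs, made of 263 reactions of this class, barriers move by 1.9 kcal/mol in the median, gaps by 0.4 kcal/mol, each taken without its sign; in eight of ten pairs the gap moves by 1.0 kcal/mol at most; the order that is called in electronic energy, in 295 pairs, stands in free energy in 281, is turned round in none and is too close to call in 14; the count takes in this pair too.

Should a further pair of this class come up, the gap in free energy is usually found within 1.0 kcal/mol of the gap in electronic energy; the barriers themselves move at least twice as far: 1.9 kcal/mol in the median against 0.4 kcal/mol; what is counted is what the change of the kind of energy does to a pair's gap, not the error of the harmonic treatment.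

This pair's own move of the gap, 0.2 kcal/mol, lies within the 1.0 kcal/mol that covers eight cases of ten; the propanoyl member has the lower barrier in electronic energy and in free energy alike: the order holds.

How often such an estimate holds was counted on some computed cases of the class; for further cases it may hold less often.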